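What is each labelled atom, checked one at a time against the drawing? The first reaction is drawn as `C[C:8](C)=[C:13](O)[CH3:11].C[C:1](C)=[CH2:3]>>C[C:1](C)([CH3:3])[C:8](C)(C)[C:13](O)=[CH2:11]`. C8 is an alkene carbon of the enol on the left: it bears two methyl groups and is double-bonded to C13. C13 is the other alkene carbon of that enol, and it bears the hydroxyl group and the methyl carbon C11. H11 is one of the three hydrogens on C11, named after that carbon. C1 and C3 belong to the partner molecule, an alkene of carbon and hydrogen alone: C1 bears two methyl groups, and C3 is the methylene end.

The second reaction is drawn as `C[NH:10][CH:4]=O.N/[CH:9]=[CH:7]\O>>C[NH:10][C@H:7](O)[C@H:9](N)[CH:4]=O`. C4 is the carbonyl carbon of an amide on the left, and it bears one hydrogen and the carbonyl oxygen. N10 is the amide nitrogen, bonded to C4, to a methyl group and to one hydrogen. C9 and C7 are the two alkene carbons of the partner molecule, each with one hydrogen: C9 bears an amino group and C7 a hydroxyl group.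

Nothing here is taken on trust, so the bonds come next, one by one, from the drawings alone. Two bonds form in the reaction of the enol, C3-H11 and C8-C1, and one breaks, C11-H11. Three others change order: C13-C11 rises to a double bond, C8-C13 drops to a single bond and C1-C3 drops to a single bond. H11 therefore ends on C3, and C8 ends on C1. Walk round the reacting atoms to check the shape: H11, C11, C13, C8, C1, C3 and back to H11 make a ring of six atoms at the saddle point.

What is there at the end that was absent at the start? One molecule stands on the right, with C1 joined to C8. C1 now bears three methyl groups, one of them C3, and C8 bears two methyl groups; each of these two carbons has four carbon neighbours. C3 was a methylene end and is now a methyl carbon; C11 was a methyl carbon and is now a methylene end. The hydroxyl group stays on C13, and the product is again an enol, with C13 and C11 as its alkene carbons. Count the bonds to hydrogen as a check: ten in the enol, eight in the alkene, eighteen on the right, with H11 on a new carbon.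

The second reaction needs the same audit. Two bonds form, C4-C9 and N10-C7, and one breaks, N10-C4. C7-C9 drops to a single bond. Here the reacting atoms C4, C9, C7 and N10 make a ring of four atoms at the saddle point. At the end the amide is gone. C4 has exchanged N10 for C9 as a neighbour and is now the carbon of an aldehyde group, with its hydrogen and its oxygen in place. C7 bears its hydrogen, the hydroxyl group, N10 and C9: an oxygen and a nitrogen on one carbon. C9 bears its hydrogen, the amino group, C7 and C4. N10 keeps its methyl group and its hydrogen. C7 and C9 are both drawn as stereocentres in the product. The count of bonds to hydrogen runs five in the amide, five in the amino enol and ten on the right, and each hydrogen stays on the atom it started on.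

Where do the two reactions stand side by side? Each draws two molecules going to one, each draws two new bonds and one broken bond, and each takes an alkene into the reaction. In both reactions an alkene carbon-carbon double bond becomes a single bond. The ring of the first reaction has a hydrogen among its members; the ring of the second has four heavy atoms. The broken bond joins carbon to hydrogen in the first reaction and carbon to nitrogen in the second. Put the two drawings side by side, and one or more of the bonds that form or break in the first reaction end at a hydrogen atom, in the second reaction none does; both start from two molecules and end as one; the two are paired because their electronic barriers lie within 5.0 kcal/mol, their heavy atoms within three, they share no molecule and are not of one class. The drawings part in much else: nine carbons and one oxygen make up the heavy atoms of the first reaction, four carbons, two nitrogens and two oxygens those of the second. The enol of the first reaction comes out as an enol, and the amide of the second comes out as an aldehyde with its nitrogen two carbons along.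

The level is ωB97M-V/def2-TZVP on geometries from B3LYP-D3(BJ)/def2-SVP in the gas phase throughout; each barrier is counted from the separated molecules. Temperature 298.15 K; zero-point and thermal terms from a frequency calculation at B3LYP-D3(BJ)/def2-SVP.

The barrier of the first reaction, kind by kind, in kcal/mol: 39.7 (electronic energy), 38.8 (with zero-point energy), 37.6 (enthalpy), 53.1 (free energy, harmonic, 1 atm), 51.0 (free energy, low modes after Grimme, 1 M).

The barrier of the second reaction, kind by kind, in kcal/mol: 39.4 (electronic energy), 40.5 (with zero-point energy), 39.2 (enthalpy), 53.6 (free energy, harmonic, 1 atm), 51.9 (free energy, low modes after Grimme, 1 M).

Each drawing puts two molecules left of its arrow and one to the right. At 298.15 K a move of the standard state from 1 atm to 1 M takes 1.9 kcal/mol (RT ln 24.46) off both free-energy barriers: two molecules become one saddle point in each reaction. The low modes' treatment after Grimme moves the first reaction's barrier by about -0.3 and the second's by about +0.2 kcal/mol in the last step, apart from the standard state.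

In electronic energy and in free energy (low modes after Grimme, 1 M) alike the two barriers lie within 1.0 kcal/mol of each other. Zero-point energy gives -2.0, the step to enthalpy +0.1, the step to free energy +1.1 and the last step -0.4 kcal/mol to the first reaction's barrier less the second's: in sum -1.2 kcal/mol, from +0.3 kcal/mol in electronic energy to -0.9 kcal/mol in free energy (low modes after Grimme, 1 M); a plus raises the first reaction's barrier against the second's. The largest of the four parts is that of zero-point energy; that step leads in 57 of every 100 pairs of this kind (a hydrogen at the changing bonds in one reaction alone; both from two molecules to one) drawn as this one is, computed alike, in which one step leads at all; the parts of zero-point energy and of the step to free energy have opposite signs. Zero-point energy shifts the first reaction's barrier by -0.9 and the second reaction's by +1.1 kcal/mol; 2.0 kcal/mol lies between the two steps, and the lower one is the first reaction's.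

C11-H11, the bond that breaks, sits on the methyl carbon attached to C13 of the enol as drawn. The first reaction has eighteen modes above 2,500 cm-1 in the two separate molecules and seventeen at the saddle point; the second has ten and ten; in both the first count equals the number of bonds to hydrogen atoms; C11-H11, the one bond to hydrogen that breaks in the first reaction, stands beside one such mode that is missing at its saddle point; the second reaction has no bond to hydrogen that breaks and keeps every such mode. Beside the methyl, hydroxyl and amino hydrogens of the two drawings stands everything else, and of the two zero-point steps the modes above 2,500 cm-1 give -4.3 in the first reaction and -2.1 kcal/mol in the second, 2.2 kcal/mol apart, the lower in the first reaction; all other modes together give +3.4 in the first and +3.2 kcal/mol in the second.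

H11 travels from C11 to C3 in the drawing of the first reaction. Every hydrogen of the second reaction stays on its atom, and in this pair, as in 67 of 100 of its kind, the lower zero-point step is that of the reaction with a hydrogen among the atoms whose bonds form or break; here every pair of the kind is counted, whichever step leads, and only the two zero-point steps are compared. The modes above 2,500 cm-1 are the stretches of the bonds to hydrogen; in the first reaction the hydrogen whose bond breaks has no such stretch at the saddle point, and that stretch's zero-point energy comes off the barrier; all other modes together take back 0.2 kcal/mol of the 2.2 kcal/mol that the modes above 2,500 cm-1 put between the two zero-point steps.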